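I start with what is drawn. The reactant is `CCC(=O)[C@@H:7]([CH:2]=[CH2:3])[O:9][C:5]#[N:4]`. C7 is the centre of the story: it carries a hydrogen, the propanoyl ketone, the vinyl group made of C2 and C3, and the oxygen O9. O9 in turn carries the cyano carbon C5, which ends in N4. So I have an allyl unit on one side and a cyanate on the other, joined at C7.

The product is `CCC(=O)/[CH:7]=[CH:2]/[CH2:3][N:4]=[C:5]=[O:9]`. I compare atom by atom. O9-C7 breaks. N4-C3 forms. C7-C2 rises to a double bond, now next to the ketone. C2-C3 drops to a single bond. The triple bond N4-C5 drops to a double bond. C5-O9 rises to a double bond. The cyanate has become an isocyanate, attached through nitrogen at the other end of the allyl unit. The reacting atoms form a ring of six at the transition state, with the ketone carbonyl s-cis to the forming C7-C2 double bond.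

What would one expect from the structures alone? The forecaster reasoned that breaking and forming in such a cyclic array would happen in the same motion, so it expected a single stage. The forecaster thought the bond from oxygen to C7 should be weak, so its cleavage was expected to run ahead of the attachment of nitrogen. The forecaster judged the product to be much more stable than the reactant, so it expected the transition state to lie near the reactant side, early. On the height, the forecaster argued that conjugation of the new double bond with the ketone and the stability of the isocyanate should ease the step relative to the all-carbon analogue, and it guessed a barrier on those grounds.

Now I walk the path. Two conventions before anything else: what follows is electronic energy at B3LYP-D3(BJ)/def2-SVP in the gas phase wherever nothing else is named, with each barrier counted from the minimum at the reactant end of the path. Also, the bond orders are of Wiberg's kind, in the IAO basis and the charges are IAO charges.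

I look at the top of the climb, where nitrogen and oxygen stand against their carbons: at 29% of the stretch of the path in which the bonds change the electronic energy at B3LYP-D3(BJ)/def2-SVP in the gas phase is 11.4 kcal/mol above the minimum at the reactant end of the path, with N4-C3 at 2.57 Å (bond order 0.13), O9-C7 at 1.98 Å (0.38). This point is the saddle point itself. The blind forecast that the transition state would be early holds: judged by how far the bond changes have come, the transition state is early.

How high is that, stated as a barrier? The path has a barrier of 11.4 kcal/mol in electronic energy above the minimum at the reactant end of the path at B3LYP-D3(BJ)/def2-SVP in the gas phase. A single-point check on the same geometry yields a barrier of 16.9 kcal/mol in electronic energy above the minimum at the reactant end of the path at ωB97M-V/def2-TZVP//B3LYP-D3(BJ)/def2-SVP in the gas phase. Regarding the height, the blind forecast of 24.0 kcal/mol for the barrier in electronic energy above the minimum at the reactant end of the path at B3LYP-D3(BJ)/def2-SVP in the gas phase came out 12.6 kcal/mol too high.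

Next question: which of the two bonds moves when? The blind forecast that O9-C7 would change before N4-C3 along the path holds: along the path O9-C7 changes before N4-C3.

Then I go to the product end. What I want to see there is whether nitrogen sits on C3 and how far O9 stands from C7. The calculation finds that at 97% of the stretch of the path in which the bonds change the electronic energy at B3LYP-D3(BJ)/def2-SVP in the gas phase is 20.1 kcal/mol below the minimum at the reactant end of the path, with N4-C3 at 1.52 Å (bond order 0.89), O9-C7 at 2.66 Å (0.01).

Is there any stop between these two points, any second hill? As to the form of the path, the blind forecast that the path would run in one stage holds: the path runs in one stage.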